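Let us start with what the forecaster had in front of it: the two structures, the bonds that change, the level and the medium. It had no number from the calculation, and neither shall we until the reasoning has gone as far as it can without one. On the board we write `COC(=O)[c:7]1[n:6][n:8][cH:5][n:11][n:2]1.CO[C:9]#[CH:3]>>COC(=O)[C@@:7]12[N:6]=[N:8][C@@H:5]([N:11]=[N:2]1)[CH:3]=[C:9]2OC`. As drawn, from left to right, this step is a Diels-Alder reaction of an azine with an alkyne. Of the two molecules, partner A is `COC(=O)[c:7]1[n:6][n:8][cH:5][n:11][n:2]1`, which bears N2, C5, N6, C7, N8 and N11, and partner B is `[CH:3]#[C:9]OC`, which bears C3 and C9.

Let us read the drawing slowly. Partner A is a six-membered ring of four nitrogens and two carbons. The ester group stands on C7, and C5 carries a hydrogen. Partner B has a carbon-carbon triple bond, with the methoxy group on C9 and a hydrogen on C3. Two bonds form, C7-C9 and C5-C3, and these two bonds bridge the ring. On the right of the arrow, C9-C3 is drawn double, and N6-N8 and N2-N11 rise to double bonds.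

Now we take up the forecaster's reasoning, keeping to what it needed for its guesses. The forecaster reasoned that the ester group on C7 lowers the empty frontier orbital of the ring. It reasoned that the methoxy group makes C3 the nucleophilic end of the alkyne. The forecaster expected the two new bonds to form unequally. C3 should reach toward C5 first, with C5-C3 clearly the shorter distance at the transition state. C7-C9 should stay the long one. The forecaster argued that the match between the partners should keep the cost of the barrier down. The forecaster inferred from the long C7-C9 distance a transition state early along the path.

So we go to the optimised saddle point and look at the shorter contact on our drawing. There we find C5-C3 measuring 1.96 Å at the transition state. The forecast of 2.15 Å for C5-C3 is 0.19 Å longer than the calculated value. Across the ring, on the side of the ester group, the structure has C7-C9 measuring 2.63 Å. The forecast of 2.55 Å for C7-C9 is 0.08 Å shorter than the calculated value and counts as a hit. At the other end of the path we read C5-C3 measuring 1.48 Å at the product end of the path and C7-C9 measuring 1.51 Å.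

Distances alone leave the electrons out, so we turn to bond orders, and bond orders are Wiberg bond orders in the IAO basis and charges are IAO charges, at B3LYP-D3(BJ)/def2-SVP. Inside the ring we read a bond order of 1.57 for N2-N11 at the transition state, a bond order of 1.30 for C7-N2 and a bond order of 1.19 for N11-C5. Between the two alkyne carbons stands a bond order of 2.31 for C9-C3. For the new contacts we have a bond order of 0.46 for C5-C3 and a bond order of 0.13 for C7-C9. Let us put those on a scale from reactant to product. C5-C3 has covered 44% of the way to its product bond order, and C7-C9 has covered 13% of the way to its product bond order. On average the two forming bonds stand at 28% of their change in bond order. The blind forecast that the transition state would be early holds: the saddle point is early.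

Now for energies, and first the convention: the setting, unless another is named: electronic energy, ωB97X-D/def2-SVP//B3LYP-D3(BJ)/def2-SVP, the gas phase, with a barrier measured from the separated molecules. Turning to the frontier orbitals, the gap from the HOMO of partner B to the LUMO of partner A at B3LYP-D3(BJ)/def2-SVP, 3.3 eV, is smaller than the gap from the HOMO of partner A to the LUMO of partner B at B3LYP-D3(BJ)/def2-SVP, 8.2 eV. What has moved between the molecules at the saddle point? Partner A has taken up 0.25 e of charge at the transition state, and partner B has given up 0.25 e of charge at the transition state.

Where does the step end? The drawn adduct comes with a reaction energy of -51.9 kcal/mol at ωB97X-D/def2-SVP//B3LYP-D3(BJ)/def2-SVP in the gas phase, in electronic energy, between the separate, relaxed molecules of the two sides. What does reaching the saddle point cost each partner, and what comes back between them? The 19.4 kcal/mol of electronic energy to distort partner A, the 9.7 kcal/mol of electronic energy to distort partner B and the electronic interaction energy of -23.7 kcal/mol between them add up to the barrier of 5.4 kcal/mol in electronic energy above the separated molecules at B3LYP-D3(BJ)/def2-SVP in the gas phase. That leaves the height of the climb itself, which we write down across several functionals. With the saddle point and the minima on both sides kept as optimised at B3LYP-D3(BJ)/def2-SVP, the barrier in electronic energy above the separated molecules in the gas phase comes to 5.4 kcal/mol at B3LYP-D3(BJ)/def2-SVP, 12.7 kcal/mol at M06-2X/def2-TZVP, 6.1 kcal/mol at PBE0-D3(BJ)/def2-TZVP, 11.2 kcal/mol at ωB97X-D/6-311+G(d,p) and 9.9 kcal/mol at ωB97X-D/def2-SVP. The blind forecast of 12.0 kcal/mol for the barrier in electronic energy above the separated molecules at ωB97X-D/def2-SVP//B3LYP-D3(BJ)/def2-SVP in the gas phase lies 2.1 kcal/mol over the calculated value.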